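The two reactions are drawn as `C/[CH:4]=[CH:2]/[CH:8]=[CH2:7].C1CC([CH:3]=[O:1])C1>>C[C@@H:4]1[CH:2]=[CH:8][CH2:7][C@H:3](C2CCC2)[O:1]1` and `CS/[CH:4]=[CH:2]/[CH:8]=[CH2:7].C1CC([CH:3]=[O:1])C1>>CS[C@H:4]1[CH:2]=[CH:8][CH2:7][C@@H:3](C2CCC2)[O:1]1`. Both start from the aldehyde `[O:1]=[CH:3]C1CCC1`, whose carbonyl carbon C3 carries a cyclobutyl ring and is double-bonded to O1. The diene of the methyl member is `[CH2:7]=[CH:8]/[CH:2]=[CH:4]/C`, and the diene of the methylthio member is `[CH2:7]=[CH:8]/[CH:2]=[CH:4]/SC`. Each diene runs C4, C2, C8, C7, with C7 as the unsubstituted methylene end. Two bonds form, C7-C3 and C4-O1. C3-O1 drops to a single bond, C7-C8 drops to a single bond, C2-C4 drops to a single bond, and C8-C2 rises to a double bond. The product is a six-membered ring that holds one oxygen and one carbon-carbon double bond.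

The one change is the group on C4: a methyl group in one member, a methylthio group in the other. It stands directly on an atom that gains a bond, with carbon attached to C4 in the first case and sulfur in the second. From the structures one would expect the aldehyde to act as the electron-poor partner. The forecaster argued that a methyl group would be only a weak donor. The sulfur lone pair should conjugate into the diene and give a far stronger donor. The forecaster pictured C7-C3 as running ahead of C4-O1, with positive charge building at C4. The forecaster reasoned that sulfur on C4 would stabilize that charge much better than methyl could. The forecaster expected a lower barrier for the methylthio member and a definite gap between the two.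

Unless something else is named, an energy here is an electronic energy at ωB97M-V/def2-TZVP on geometries from B3LYP-D3(BJ)/def2-SVP in the gas phase and a barrier is counted from the separated molecules. The blind forecast that the methylthio member would have the lower barrier holds: the barrier in electronic energy above the separated molecules at ωB97M-V/def2-TZVP//B3LYP-D3(BJ)/def2-SVP in the gas phase for the methylthio member, 20.1 kcal/mol, is lower than that for the methyl member, 22.1 kcal/mol. On the size of the gap, the blind forecast of 3.0 kcal/mol for the gap by which the methylthio member would lie below the other, both barriers taken in electronic energy above the separated molecules at ωB97M-V/def2-TZVP//B3LYP-D3(BJ)/def2-SVP in the gas phase, came out 1.0 kcal/mol too large, which counts as a hit. From one member to the other, the barrier in electronic energy above the separated molecules at ωB97M-V/def2-TZVP//B3LYP-D3(BJ)/def2-SVP in the gas phase of the methyl member lies 2.0 kcal/mol above that of the methylthio member. The level of the geometries has its own pair of barriers: the barrier in electronic energy above the separated molecules at B3LYP-D3(BJ)/def2-SVP in the gas phase for the methylthio member, 15.2 kcal/mol, is lower than that for the methyl member, 17.4 kcal/mol.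

The two forming bonds come next. The bond orders are of Wiberg's kind, in the IAO basis, at B3LYP-D3(BJ)/def2-SVP. The group sits on C4. The bond to ask about now is C4-O1. In the optimised structures, C4-O1 at the transition state of the methyl member, 2.05 Å, is shorter than that bond at the transition state of the methylthio member, 2.20 Å. In terms of bond order, the share of its change in bond order that C4-O1 has made at the transition state of the methyl member, 35%, is larger than that at the transition state of the methylthio member, 26%. At the other end of the diene, the bond to ask about is C7-C3. For its distance, C7-C3 at the transition state of the methyl member, 2.02 Å, is longer than that bond at the transition state of the methylthio member, 1.92 Å. For its bond order, the share of its change in bond order that C7-C3 has made at the transition state of the methyl member, 49%, is smaller than that at the transition state of the methylthio member, 55%. Within the methylthio member the two bonds can be set side by side: at the transition state of the methylthio member, C4-O1 is less advanced than C7-C3. As for the place of the saddle point on the path, the transition state is central in both members. The step ends at the ring product, and there the reaction energy in electronic energy between the separate, relaxed molecules of the two sides at ωB97M-V/def2-TZVP//B3LYP-D3(BJ)/def2-SVP in the gas phase for the methyl member, -29.2 kcal/mol, is lower than that for the methylthio member, -28.0 kcal/mol.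

How does the C4-O1 distance at the transition state go along with the barrier?

In this pair the lower barrier in electronic energy above the separated molecules at ωB97M-V/def2-TZVP//B3LYP-D3(BJ)/def2-SVP in the gas phase goes with the longer C4-O1 distance at the transition state.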